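Notes to self on this step: `c1([c:7](c(ccn1Cc1ccccc1)OCc1ccccc1)[CH:5]=[CH2:4])=O.F[C:1](F)F>>c1(Cn2c(=O)[c:7](c(cc2)OCc2ccccc2)[CH:5][CH2:4][C:1](F)(F)F)ccccc1`.

The forecaster thought of the trifluoromethyl radical as strongly electrophilic and reactive, with a low-lying singly occupied orbital. The forecaster judged the alkene to be unusually electron rich. The forecaster reasoned that the ring nitrogen and the benzyloxy oxygen would both push density toward C7 and into the vinyl group. The polar match between the partners should lower the barrier. The forecaster expected some charge to move from the substrate to the radical at the saddle point. The forecaster reasoned that attack at C4 would meet almost no resistance because the benzyl groups would lie far from that carbon.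

The forecaster argued that a strong carbon-carbon bond to the trifluoromethyl group would replace a pi bond. It reasoned that the radical on C5 would be delocalized into the ring through C7. The forecaster concluded that the step should be strongly exothermic. The forecaster expected an early transition state with a long forming C4-C1 bond.

For the barrier, the forecaster pictured the two partners held in contact through the pi system. The forecaster argued that the small binding energy of that pair would be added to a nearly vanishing barrier. The forecaster thought those two contributions would make up the whole barrier.

The change drawn is an addition of a carbon radical to the methylene end of a vinyl arene.

Back to the drawing. In the reactant, C1 carries three fluorines and the unpaired electron. C4 is the methylene end of the vinyl group, and C5 joins it to the ring carbon C7. C7 stands between the carbonyl carbon and the carbon bearing the benzyloxy group. C4-C1 forms, and C4-C5 falls to a single bond. In the product, C5 bears the unpaired electron.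

Now the energies: the measure is gas-phase electronic energy, from the two partners' complex. The neural network potential OrbMol v2 produced the geometries and energies.

For this step the computation returns a barrier of 2.2 kcal/mol. The blind forecast of 2.5 kcal/mol for the barrier lies 0.3 kcal/mol over the calculated value. Next comes a -46.3 kcal/mol reaction energy from start to end of the path. Only one starting conformer and arrangement of the partners was followed.

Then the geometry. The double bond of the vinyl group comes out with C4-C5 measuring 1.33 Å at the reactant end of the path, C4-C5 measuring 1.34 Å at the saddle point and C4-C5 measuring 1.49 Å at the path's end. The bond between the vinyl group and the ring has C5-C7 of length 1.47 Å at the path's reactant end, C5-C7 measuring 1.46 Å at the saddle point and C5-C7 measuring 1.38 Å at the path's end. The new bond appears with C4-C1 measuring 1.51 Å at the product end of the path and C4-C1 measuring 2.59 Å in the transition state. The forecast of 2.40 Å for C4-C1 is 0.19 Å shorter than the calculated value. The potential mimics ωB97M-V with def2-TZVPD.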